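In `C[B:4](C)[CH2:9]/[CH:5]=[CH:8]\c1ccc(C#N)cc1>>C[B:4](C)[C@@H:8](c1ccc(C#N)cc1)[CH:5]=[CH2:9]`, B4-C8 forms. In the same step, B4-C9 breaks. The boron atom B4 carries two methyl groups that stay on it through the step, and its third bond is the one that changes partner: in the reactant it goes to the methylene carbon C9, in the product to C8. The three carbons C9, C5 and C8 form an unbranched chain in both structures, an allyl unit with boron at one end in the reactant and at the other end in the product. The double bond has to travel the opposite way: C9-C5 rises to a double bond and C5-C8 drops to a single bond. C5 holds no bond to boron on either side and keeps its one hydrogen. No hydrogen atom changes its carbon: C9 is a methylene group in both structures, bonded to boron in the reactant and the terminal carbon of a vinyl group in the product. C8 carries the aromatic ring on both sides. In the reactant it is an alkene carbon, drawn with the ring and C9 on the same side of the double bond; in the product it is a saturated carbon with four different substituents (hydrogen, boron, the ring and the vinyl group), drawn as one enantiomer. The six-membered ring bears a cyano group in the para position, and neither of them takes part in any bond change. Reactant and product are isomers, each with three-coordinate boron and no formal charge. What the structures leave open is the height of the pass that boron has to cross on its way from C9 to C8.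

Each number in a solvent rests on single points at the gas-phase geometries, in electronic energy at B3LYP-D3(BJ)/def2-SVP, and is set against the gas phase; the barrier is counted from the minimum at the reactant end of the path; up to 0.5 kcal/mol counts as about the same. The calculation gives the migration of boron a barrier of 15.9 kcal/mol in the gas phase. In acetonitrile the conductor-like model lowers the barrier by 0.9 kcal/mol and SMD lowers it by 1.0 kcal/mol. In toluene the conductor-like model lowers the barrier by 0.5 kcal/mol and SMD lowers it by 0.4 kcal/mol: both count as about the same as in the gas phase. Acetonitrile and toluene leave the barrier about where the other does, 0.4 kcal/mol apart, both in the conductor-like model. The charges are IAO charges. The labelled atoms as drawn are the boron atom B4 and the allyl carbons C9, C5 and C8, and at them B4-C8 forms, B4-C9 breaks, C9-C5 rises to a double bond and C5-C8 drops to a single bond. The labelled atoms bear 0.25 e less charge, whatever its sign, at the transition state than at the reactant end of the path. Take 100 steps computed alike whose labelled atoms bear over 0.10 e less charge, signs aside, at the transition state: acetonitrile in the conductor-like model lowers the barrier in 31 of them, leaves it about the same in 35 and raises it in 34; this step is among the 31 with the lower barrier; in SMD acetonitrile lowers this step's barrier.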